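`C[N+:1](=[CH2:7])[N-:6]C(=O)C(F)(F)F.c1csc([C:5]#[CH:8])c1>>C[N:1]1[CH2:7][C:5](c2cccs2)=[CH:8][N:6]1C(=O)C(F)(F)F`

`C[N+:1](=[CH2:7])[N-:6]C(=O)C(F)(F)F.FC(F)(F)[C:5]#[CH:8]>>C[N:1]1[CH2:7][C:5](C(F)(F)F)=[CH:8][N:6]1C(=O)C(F)(F)F`

The pair shown is made of two reactions of a single class: each time, from left to right as drawn, a 1,3-dipolar cycloaddition of an azomethine imine to an alkyne.

The single change between the two reactions is the group on C5: the 2-thienyl member carries a 2-thienyl group there, the trifluoromethyl member a trifluoromethyl group. The left-hand side of each member holds two separate molecules. One is the azomethine imine, common to both members: N1 bears a methyl group and a positive formal charge, is doubly bonded to the methylene carbon C7 and singly bonded to N6, and N6 bears a negative formal charge and a trifluoroacetyl group. The other is a terminal alkyne, with a triple bond between C5 and C8 and a hydrogen on C8. The right-hand side holds one molecule, built on a five-membered ring of N1, C7, C5, C8 and N6, with neither nitrogen charged. Two bonds form, C7-C5 and N6-C8. C7-N1 drops to a single bond, and C5-C8 drops to a double bond. No pair of atoms bonded on the left-hand side is parted on the right-hand side. The varied group stands directly on C5, an atom whose bonds change: on the left-hand side C5 is an alkyne carbon, on the right-hand side a ring carbon. In the 2-thienyl member, the atom bonded to C5 is the ring carbon beside sulfur; in the trifluoromethyl member, it is the carbon bearing three fluorines.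

The four reaction energies are electronic energies, computed at B3LYP-D3(BJ)/def2-SVP; a reaction energy is, for both members, the difference between the separate, relaxed molecules of the two sides, left-hand side subtracted from right-hand side; the structures of reactants and products were optimised once, in the gas phase, and both media use them; two reaction energies within 1.0 kcal/mol of each other are too close to call; otherwise the more negative one is named as the lower.

The 2-thienyl member's reaction energy in the gas phase amounts to -62.3 kcal/mol, the trifluoromethyl member's to -68.3 kcal/mol; the two differ by 6.0 kcal/mol, with the trifluoromethyl member the lower.

The 2-thienyl member has a reaction energy of -56.8 kcal/mol in a conductor-like polarizable continuum model of acetonitrile, the trifluoromethyl member one of -62.5 kcal/mol: the trifluoromethyl member is lower in reaction energy by 5.7 kcal/mol.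

The difference, the trifluoromethyl member's reaction energy less the 2-thienyl member's, is itself a reaction energy: that of a formal exchange, the trifluoromethyl member's reaction run forwards and the 2-thienyl member's run backwards.

Putting the conductor-like model of acetonitrile in place of the gas phase shifts the 2-thienyl member's reaction energy by +5.5 kcal/mol and the trifluoromethyl member's by +5.8 kcal/mol; the difference was -6.0 kcal/mol and becomes -5.7 kcal/mol: a change of 0.3 kcal/mol.

For this class the count runs over 263 pairs, which draw on 257 reactions: the median shift of a reaction energy is 5.7 kcal/mol in size, the median change of a difference 0.6 kcal/mol; eight in ten differences change by 1.3 kcal/mol or less; for the 197 pairs that can be ranked in the gas phase, the ranking in the conductor-like model of acetonitrile is the same in 179, reversed in none and too close to call in 18; the pairs counted for the class include this pair.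

For a pair of the class that was not counted, take the difference in the conductor-like model of acetonitrile to be its value in the gas phase: within 1.3 kcal/mol of that value eight times out of ten; the ranking is kept in 179 of 197 ranked pairs; single reaction energies are shifted at least twice as much, 5.7 kcal/mol against 0.6 kcal/mol in the median; whether the continuum model is right in itself, these counts do not say.

The rule, applied to this pair, misses by 0.3 kcal/mol, within the 1.3 kcal/mol allowed; the trifluoromethyl member stays the lower member, in the gas phase and in the conductor-like model of acetonitrile.

How often such an estimate holds was counted on some computed cases of the class; for further cases it may hold less often.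

The gas-phase reaction energies are better taken from ωB97M-V/def2-TZVP, which on the same geometries gives -59.4 kcal/mol for the 2-thienyl member and -65.8 kcal/mol for the trifluoromethyl member.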